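`C[C@]1(C(F)(F)F)C[C@@H:2]2[N:1]=[N:8][C@H:5]1[CH:4]=[N:6]2`

Two bonds have to be broken in this step, C5-N8 and N1-C2, and no new bond has to be made between atoms that start apart. Every other change lies in a bond already present. N8-N1 rises to a triple bond, and this pair of nitrogen atoms leaves as dinitrogen, `N#N`. C5-C4 rises to a double bond, C2-N6 rises to a double bond, and N6-C4 drops to a single bond. The labelled reaction is `C[C@]1(C(F)(F)F)C[C@@H:2]2[N:1]=[N:8][C@H:5]1[CH:4]=[N:6]2>>C[C@]1(C(F)(F)F)C[CH:2]=[N:6][CH:4]=[CH:5]1.[N:8]#[N:1]`.

The reactant, `C[C@]1(C(F)(F)F)C[C@@H:2]2[N:1]=[N:8][C@H:5]1[CH:4]=[N:6]2`, is a bicycle, and each of its three rings holds six atoms. Its bridgeheads are C2 and C5, each carrying one hydrogen, and three bridges of two atoms run between them. The first bridge is the azo unit, with N1 on C2 and N8 on C5. The second is the carbon-nitrogen double bond of the drawing, with N6 on C2 and C4 on C5; C4 carries one hydrogen. The third is saturated: a methylene carbon on C2 and a quaternary carbon on C5. That quaternary carbon bears a methyl group and a trifluoromethyl group, and these are the only substituents in the molecule. Both therefore sit next to C5, on a carbon that is itself a member of the third bridge.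

The product, `C[C@]1(C(F)(F)F)C[CH:2]=[N:6][CH:4]=[CH:5]1`, is a single six-membered ring with one nitrogen atom. Going round from N6, the ring runs through C2, the methylene carbon, the quaternary carbon, C5 and C4, and back to N6. The methyl and trifluoromethyl groups remain on the quaternary carbon, which is now bonded to the alkene carbon C5. C2, C4 and C5 each keep one hydrogen. The stereocentres drawn at C2 and C5 are gone, and the quaternary carbon is the one stereocentre of the product.

A card of this reaction's class is counted over 40 reactions that we have computed ourselves, each with a path that joins its two ends; each is, as drawn, a retro-Diels-Alder loss of dinitrogen from the bicyclic adduct of an azine and an alkene; all of them start from the adduct of a 1,2,4-triazine and a 1,1-disubstituted alkene. At ωB97M-V/def2-TZVP//B3LYP-D3(BJ)/def2-SVP in the gas phase, all energies are electronic; a barrier counts from the minimum at the reactant end of the path. From 9.3 kcal/mol to 11.2 kcal/mol run the middle eight tenths of the card's barriers; the median of all is 10.2 kcal/mol. The card's test on itself: each member is left out in turn and given the median of the others; the mean absolute error is 0.7 kcal/mol, and 100% of the estimates lie within two kcal/mol. For this reaction the estimate, the median of the other members, is 10.2 kcal/mol. The calculation gives a barrier of 11.0 kcal/mol. Among the card's barriers this one lies inside the span that holds eight of ten. The estimate came out 0.8 kcal/mol too low, a miss about as large as the card's mean error of 0.7 kcal/mol. At the saddle point, for C5-N8 the card's middle eight tenths run from 1.80 Å to 1.87 Å, the card's estimate is 1.82 Å, the calculated length 1.88 Å; for N1-C2 the card's middle eight tenths run from 1.77 Å to 1.84 Å, the card's estimate is 1.82 Å, the calculated length 1.79 Å. The saddle point is early, judged by how far the bond changes have come.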